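What happens to the barrier of the ring closure `[CH2:7]=[S+:5][O-:9].[CH:8]#[CH:4]>>[CH2:7]1[S:5][O:9][CH:4]=[CH:8]1` when the two hydrogens on C7 are replaced by two methyl groups?

In `[CH2:7]=[S+:5][O-:9]` C7 carries two hydrogens, and in `C[C:7](C)=[S+:5][O-:9]` it carries two methyl groups. The varied group therefore sits directly on a reacting atom, and C7 is the atom that gains the new bond C7-C8. The chain C7, S5, O9 adds across the alkyne `[CH:8]#[CH:4]`, which bears only hydrogens in both members. As drawn, C7-C8 and O9-C4 form, C7-S5 drops to a single bond, and the triple bond C8-C4 becomes a double bond.

From the structures, the methyl groups would push electron density into the carbon-sulfur pi system, and that push should lower the barrier. The forecaster expected two other effects to outweigh it. The forecaster reasoned that the methyl groups would stabilise the planar reactant and that this stabilisation would be lost as C7 turned into a saturated ring carbon. It also reasoned that the new bond at C7 would have to form past two methyl groups on the reacting atom. The forecaster concluded that the hydrogen member would have the lower barrier, by a gap that the electronic push would partly offset.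

The level is ωB97M-V/def2-TZVP//B3LYP-D3(BJ)/def2-SVP in the gas phase and the energies are given in electronic energy, unless something else is named; a barrier is counted from the separated molecules. As for the direction of the effect, the blind forecast that the hydrogen member would have the lower barrier holds: the barrier in electronic energy above the separated molecules at ωB97M-V/def2-TZVP//B3LYP-D3(BJ)/def2-SVP in the gas phase for the hydrogen member, 21.7 kcal/mol, is lower than that for the methyl member, 24.2 kcal/mol. The blind forecast of 2.5 kcal/mol for the gap by which the hydrogen member would lie below the other, both barriers taken in electronic energy above the separated molecules at ωB97M-V/def2-TZVP//B3LYP-D3(BJ)/def2-SVP in the gas phase, came out exactly right, which counts as a hit. In the calculation, the barrier in electronic energy above the separated molecules at ωB97M-V/def2-TZVP//B3LYP-D3(BJ)/def2-SVP in the gas phase of the methyl member lies 2.5 kcal/mol above that of the hydrogen member.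

Next come the transition states of the two members. By bond order is meant the Wiberg bond order in the IAO basis, at B3LYP-D3(BJ)/def2-SVP. The inquiry begins at C7, with the new bond C7-C8, and then moves to O9-C4 at the other end of the chain. For these forming bonds, the two members are about the same in the mean share of their change in bond order that the two forming bonds have made, the share of its change in bond order that C7-C8 has made and the share of its change in bond order that O9-C4 has made, all at the transition state. How evenly the bonds change is the next question, and here the synchronicity at the transition state of the methyl member, 0.87, is larger than that at the transition state of the hydrogen member, 0.79. Along the path, the transition state is early in both members.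

The step closes the five-membered rings `C1=COSC1` and `CC1(C)C=COS1`. For these products, the reaction energy in electronic energy between the separate, relaxed molecules of the two sides at ωB97M-V/def2-TZVP//B3LYP-D3(BJ)/def2-SVP in the gas phase for the methyl member, -48.5 kcal/mol, is higher than that for the hydrogen member, -53.2 kcal/mol. For comparison, the barrier in electronic energy above the separated molecules at B3LYP-D3(BJ)/def2-SVP in the gas phase for the methyl member, 14.8 kcal/mol, is higher than that for the hydrogen member, 11.9 kcal/mol.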